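`C[C:8]#[N+:5][O-:7].[CH2:6]=[S:1]`

One swap only: the hydrogen on C6 becomes a methyl, and every other atom stays as it was. Hydrogen member, `C[C:8]#[N+:5][O-:7].[CH2:6]=[S:1]>>C[C:8]1=[N:5][O:7][CH2:6][S:1]1`. Methyl member, `C[C:8]#[N+:5][O-:7].C[CH:6]=[S:1]>>C[C:8]1=[N:5][O:7][C@@H:6](C)[S:1]1`. The other reactant, `CC#[N+][O-]`, is identical in the two.

Reading the drawings: S1 goes onto C8, O7 goes onto C6, and a ring of five atoms closes from C8, N5, O7, C6 and S1. C8-S1 and O7-C6 are the new bonds, S1-C6 drops to a single bond, and C8-N5 drops from a triple to a double bond. The methyl stands directly on C6, a reacting atom that takes on one of the new bonds.

Things to settle. How high is the barrier in each member? Are the two new bonds equally far along in each one? What charge sits on C6 and S1? Where does each step end?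

For the energies, one convention throughout: unless something else is named, an energy here is an electronic energy at ωB97M-V/def2-TZVP on geometries from B3LYP-D3(BJ)/def2-SVP in the gas phase, and a barrier is counted from the separated molecules. Barrier next. In the calculation, from the hydrogen member to the methyl member the barrier in electronic energy above the separated molecules at ωB97M-V/def2-TZVP//B3LYP-D3(BJ)/def2-SVP in the gas phase goes up by 1.7 kcal/mol, from 0.9 kcal/mol to 2.6 kcal/mol.

Now each transition state, bond by bond. For what comes next, by bond order is meant the Wiberg bond order in the IAO basis, by charge the IAO charge, at B3LYP-D3(BJ)/def2-SVP. The methyl stands on C6. The bond to ask about is O7-C6, then its partner C8-S1. How far has each come in the hydrogen member, and how far in the methyl member? O7-C6 and C8-S1 are about equally far along at the transition state of the hydrogen member, and at the transition state of the methyl member, O7-C6 and C8-S1 are about equally far along. As for the place of the saddle point on the path, the transition state is early in both members.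

What about the two forming contacts and the atoms of `C[C:8]#[N+:5][O-:7]` that they reach? The two members are about the same in the C8-S1 distance, the O7-C6 distance, the charge on C8 and the charge on O7, all at the transition state.

That leaves C6 and S1, the two atoms of the carbon-sulfur double bond. On C6, where the methyl stands, the charge on C6 at the transition state of the hydrogen member, -0.32 e, is more negative than that at the transition state of the methyl member, -0.15 e. On its neighbour S1, the charge on S1 at the transition state of the hydrogen member, -0.07 e, is more positive than that at the transition state of the methyl member, -0.10 e.

Where does each step end, with `CC1=NOCS1` and `CC1=NO[C@@H](C)S1` as the products? Here the calculation has it that the reaction energy in electronic energy between the separate, relaxed molecules of the two sides at ωB97M-V/def2-TZVP//B3LYP-D3(BJ)/def2-SVP in the gas phase for the hydrogen member, -50.2 kcal/mol, is lower than that for the methyl member, -48.8 kcal/mol.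

For the two barriers there is also a second comparison, in which the barrier in electronic energy above the separated molecules at B3LYP-D3(BJ)/def2-SVP in the gas phase for the hydrogen member, -2.1 kcal/mol, is lower than that for the methyl member, -0.7 kcal/mol.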